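`CC(=O)O/[CH:6]=[CH:3]/[CH:5]=[CH2:2].C[C:8](c1ccccc1)=[S:7]>>CC(=O)O[C@@H:6]1[CH:3]=[CH:5][CH2:2][S:7][C@:8]1(C)c1ccccc1`

`CC(=O)O/[CH:6]=[CH:3]/[CH:5]=[CH2:2].C[C:8](c1ccco1)=[S:7]>>CC(=O)O[C@@H:6]1[CH:3]=[CH:5][CH2:2][S:7][C@:8]1(C)c1ccco1`

Read from left to right, both reactions drawn here are of one class: each is a hetero-Diels-Alder reaction of a diene with a thiocarbonyl compound.

The phenyl member and the 2-furyl member share one diene, a butadiene whose chain runs through C6, C3, C5 and C2, with double bonds C6-C3 and C5-C2. C6 carries an acetoxy group through its ester oxygen, and C2 is a methylene end. The partner in each member is a thioketone, with sulfur S7 double-bonded to C8 and a methyl group on C8. In both members C6-C8 forms and C2-S7 forms, and no atom leaves either molecule. C6-C3 drops to a single bond, as do C5-C2 and C8-S7, and C3-C5 rises to a double bond. The one group that is changed is the other group on C8. In the phenyl member it is a benzene ring of six carbons; in the 2-furyl member it is a furan ring of five atoms, four carbons and one oxygen, bonded to C8 through the carbon next to that ring oxygen. This group stands directly on a reacting atom: C8 gains the new bond to C6. Each product is a six-membered ring of C6, C3, C5, C2, S7 and C8, with C3-C5 as its one double bond. In it C6 holds the acetoxy group, and C8 holds the methyl group and the changed group; both are stereocentres as drawn.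

Every barrier below is computed at B3LYP-D3(BJ)/def2-SVP in the gas phase; which barrier is the lower is said only for gaps over 1.0 kcal/mol; a barrier means, for both members, the height above the separated molecules; both kinds of energy are computed on one set of geometries, optimised at B3LYP-D3(BJ)/def2-SVP, with the harmonic frequencies from there; for the free energies every molecule counts as an ideal gas at 1 atm and 298.15 K; at the saddle point the two molecules move as one: of two molecules' translation and rotation only one molecule's is left, and the free energy counts that loss where the electronic energy does not. Each member's transition state is the endo one; the exo paths are not compared here. For the phenyl member the barrier in electronic energy is 5.1 kcal/mol, for the 2-furyl member it is 7.0 kcal/mol, a gap of 1.9 kcal/mol with the phenyl member as the lower. In free energy, the phenyl member has a barrier of 21.9 kcal/mol and the 2-furyl member one of 23.2 kcal/mol, a gap of 1.3 kcal/mol with the phenyl member as the lower. The barriers move by +16.8 kcal/mol for the phenyl member and by +16.2 kcal/mol for the 2-furyl member between electronic energy and free energy: the gap (the 2-furyl member's barrier less the phenyl member's) goes from +1.9 kcal/mol to +1.3 kcal/mol and so moves by 0.6 kcal/mol. Over 80 counted pairs, made of 107 reactions of this class, a single barrier moves by a median of 14.8 kcal/mol, the gap of a pair by a median of 0.2 kcal/mol, signs left aside; eight of ten gaps stay within 0.6 kcal/mol; where the gap is called in electronic energy, in 57 pairs, the order holds in free energy in 54, turns in none and is too close to call in 3; this pair is among those counted. Turning to a further pair of the class, carry the gap over from electronic energy to free energy unchanged and allow 0.6 kcal/mol, which covers eight cases of ten; the barriers themselves move at least twice as far: 14.8 kcal/mol in the median against 0.2 kcal/mol; what is counted is what the change of the kind of energy does to a pair's gap, not the error of the harmonic treatment. With 0.6 kcal/mol, the move of this pair's gap lies within the allowance of 0.6 kcal/mol; the pair's order holds: the phenyl member has the lower barrier in electronic energy and in free energy.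

How often such an estimate holds was counted on some computed cases of the class; for further cases it may hold less often.

Outside that comparison, on the same geometries, the more reliable ωB97M-V/def2-TZVP gives electronic barriers of 12.9 kcal/mol for the phenyl member and 15.1 kcal/mol for the 2-furyl member.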